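`CC(=O)c1[c:3]([O:8][CH2:5][CH:7]=[CH2:2])[cH:9][cH:12][cH:1][cH:6]1`

Two bonds carry the step: C9-C2 forms and O8-C5 breaks. The starting ether is `CC(=O)c1[c:3]([O:8][CH2:5][CH:7]=[CH2:2])[cH:9][cH:12][cH:1][cH:6]1`, in which O8 links ring carbon C3 to the allyl chain made of C5, C7 and C2. The product is `CC(=O)C1=[CH:6][CH:1]=[CH:12][C@H:9]([CH2:2][CH:7]=[CH2:5])[C:3]1=[O:8]`.

What else has to change in the drawing? C3-O8 rises to a double bond, and C5-C7 rises to a double bond. C7-C2 drops to a single bond. C9 now bears the allyl group through C2 and keeps its hydrogen, so the six-membered carbon ring is left as a dienone. The acetyl group stays where it was, on the ring carbon next to C3.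

Which atoms close the ring at the saddle point? They are C3, O8, C5, C7, C2 and C9, six of the nine labelled atoms, and the optimised shape is a chair. C12, C1 and C6 lie outside this ring.

How high is the saddle point, and counted from where? A convention has to stand in front of any answer: barriers are counted from the reactant at its lowest located minimum; unless something else is named they are given in electronic energy, in the gas phase, at ωB97M-V/def2-TZVP//B3LYP-D3(BJ)/def2-SVP.

Under that convention the step has a barrier of 38.2 kcal/mol in electronic energy above the reactant at its lowest located minimum at ωB97M-V/def2-TZVP//B3LYP-D3(BJ)/def2-SVP in the gas phase.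

What do other levels give for the same saddle point? With nothing moved in the structures, on the geometries optimised at B3LYP-D3(BJ)/def2-SVP, the saddle point's and those of the minima on both sides, the barrier in electronic energy above the reactant at its lowest located minimum in the gas phase comes to 32.4 kcal/mol at B3LYP-D3(BJ)/def2-SVP, 39.5 kcal/mol at M06-2X/6-31G(d), 39.3 kcal/mol at M06-2X/def2-TZVP, 35.6 kcal/mol at PBE0-D3(BJ)/def2-SVP and 38.2 kcal/mol at ωB97M-V/def2-TZVP.

How does each of them stand against the level that produced the geometry? Within the same basis, set against B3LYP-D3(BJ)/def2-SVP, PBE0-D3(BJ)/def2-SVP//B3LYP-D3(BJ)/def2-SVP raises the barrier, counted from the reactant at its lowest located minimum, by 3.3 kcal/mol, both in electronic energy in the gas phase.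

For the next functional, set against B3LYP-D3(BJ)/def2-SVP, M06-2X/6-31G(d)//B3LYP-D3(BJ)/def2-SVP raises the barrier, counted from the reactant at its lowest located minimum, by 7.2 kcal/mol, both in electronic energy in the gas phase.

With its other basis, set against B3LYP-D3(BJ)/def2-SVP, M06-2X/def2-TZVP//B3LYP-D3(BJ)/def2-SVP raises the barrier, counted from the reactant at its lowest located minimum, by 6.9 kcal/mol, both in electronic energy in the gas phase.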